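Student: Here is my reaction, `C[C@@H:3]1[CH:7]=[CH:9][C@H:5]1c1ccccc1>>C/[CH:3]=[CH:7]/[CH:9]=[CH:5]/c1ccccc1`: how high is its barrier, and how much does that number depend on the level of theory?

Tutor: Start with the bonds that have to change. C3-C5 breaks; it joins the carbon that carries the methyl group to the carbon that carries the phenyl ring. C3-C7 rises to a double bond, C9-C5 rises to a double bond, and C7-C9 drops to a single bond. The methyl group stays on C3 and the phenyl ring stays on C5. So the four-membered ring of the reactant ends up as an open chain with two double bonds. The step drawn here, read from left to right, is an electrocyclic ring opening of a cyclobutene.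

Now the energy. The saddle point and the minima on both sides were optimised at B3LYP-D3(BJ)/def2-SVP, and every other level here is a single point on those same geometries. The structures stay as they are, and the energy is evaluated anew on them. That leaves two questions. What does going to each other level do to the barrier? And what value does the barrier take at each one? For all that comes next, the level is B3LYP-D3(BJ)/def2-SVP in the gas phase, the energies are given in electronic energy and a barrier is counted from the reactant at its lowest located minimum, unless something else is named.

Begin with the level whose name differs in its correction term alone: going from B3LYP-D3(BJ)/def2-SVP to B3LYP/def2-SVP//B3LYP-D3(BJ)/def2-SVP, in electronic energy in the gas phase, moves the barrier, counted from the reactant at its lowest located minimum, by 0.5 kcal/mol: the two values count as about the same. Next, keeping the name of the functional and taking another basis set, going from B3LYP-D3(BJ)/def2-SVP to B3LYP-D3(BJ)/6-31G(d)//B3LYP-D3(BJ)/def2-SVP, in electronic energy in the gas phase, moves the barrier, counted from the reactant at its lowest located minimum, by 0.0 kcal/mol: the two values count as about the same. Now a second functional on that basis set: going from B3LYP-D3(BJ)/def2-SVP to M06-2X/6-31G(d)//B3LYP-D3(BJ)/def2-SVP, in electronic energy in the gas phase, raises the barrier, counted from the reactant at its lowest located minimum, by 5.1 kcal/mol. Keeping that functional and changing the basis set, going from B3LYP-D3(BJ)/def2-SVP to M06-2X/def2-TZVP//B3LYP-D3(BJ)/def2-SVP, in electronic energy in the gas phase, raises the barrier, counted from the reactant at its lowest located minimum, by 3.5 kcal/mol. A third functional on that basis set closes the series: going from B3LYP-D3(BJ)/def2-SVP to ωB97X-D/def2-TZVP//B3LYP-D3(BJ)/def2-SVP, in electronic energy in the gas phase, raises the barrier, counted from the reactant at its lowest located minimum, by 5.2 kcal/mol.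

Now the heights themselves, taken in that same order of levels: level after level on the same structures (the saddle point and the minima on both sides, from B3LYP-D3(BJ)/def2-SVP), the barrier in electronic energy above the reactant at its lowest located minimum in the gas phase reads 25.4 kcal/mol at B3LYP-D3(BJ)/def2-SVP, 24.9 kcal/mol at B3LYP/def2-SVP, 25.4 kcal/mol at B3LYP-D3(BJ)/6-31G(d), 30.5 kcal/mol at M06-2X/6-31G(d), 28.9 kcal/mol at M06-2X/def2-TZVP and 30.6 kcal/mol at ωB97X-D/def2-TZVP.

One more quantity belongs to these structures: the energy of the product against the reactant. What does it come to at each level? The step comes with a -18.2 kcal/mol reaction energy in electronic energy between the reactant and the product, each at its lowest located minimum at B3LYP-D3(BJ)/def2-SVP in the gas phase. Its neighbour on the same basis set shows a -20.2 kcal/mol reaction energy in electronic energy between the reactant and the product, each at its lowest located minimum at B3LYP/def2-SVP//B3LYP-D3(BJ)/def2-SVP in the gas phase. The next two levels in our order bring a -17.9 kcal/mol reaction energy in electronic energy between the reactant and the product, each at its lowest located minimum at B3LYP-D3(BJ)/6-31G(d)//B3LYP-D3(BJ)/def2-SVP in the gas phase and a -13.0 kcal/mol reaction energy in electronic energy between the reactant and the product, each at its lowest located minimum at M06-2X/6-31G(d)//B3LYP-D3(BJ)/def2-SVP in the gas phase. Our order closes with a -15.2 kcal/mol reaction energy in electronic energy between the reactant and the product, each at its lowest located minimum at M06-2X/def2-TZVP//B3LYP-D3(BJ)/def2-SVP in the gas phase and a -13.0 kcal/mol reaction energy in electronic energy between the reactant and the product, each at its lowest located minimum at ωB97X-D/def2-TZVP//B3LYP-D3(BJ)/def2-SVP in the gas phase.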